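We put two molecules on the board, `C/[N+:4]([CH2-:9])=[CH:1]\[C:3](C)=O` and `FC(F)[C:8]#[CH:6]`. On the left, N4 carries a methyl group, a methylene end, C9, and a double bond to C1, and C1 bears the acetyl group through its carbonyl carbon, C3. On the right, C6 and C8 share a triple bond, with a difluoromethyl group on C8 and a hydrogen on C6. Both partners stay the same whichever way we go. What differs is which carbon meets which.

Let us write out the two possibilities. The substituted carbon at unsubstituted carbon path is `C/[N+:4]([CH2-:9])=[CH:1]\[C:3](C)=O.FC(F)[C:8]#[CH:6]>>C[N:4]1[CH2:9][C:8](C(F)F)=[CH:6][C@H:1]1[C:3](C)=O`. Here C1-C6 forms and C9-C8 forms, and the difluoromethyl group ends up on the ring carbon next to C9, as in `CC(=O)[C@@H]1C=C(C(F)F)CN1C`. The substituted carbon at substituted carbon path is `C/[N+:4]([CH2-:9])=[CH:1]\[C:3](C)=O.FC(F)[C:8]#[CH:6]>>C[N:4]1[CH2:9][CH:6]=[C:8](C(F)F)[C@H:1]1[C:3](C)=O`. Here C1-C8 forms and C9-C6 forms, and the difluoromethyl group ends up on the ring carbon next to C1, the one with the acetyl group, as in `CC(=O)[C@@H]1C(C(F)F)=CCN1C`. Each product is a five-membered ring holding one nitrogen and one carbon-carbon double bond.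

The fork leaves us with open questions. How long are the new bonds at each saddle point, and how far have they come? What barrier does each path have? Is there anything to choose between the two? Before we look at structures, one convention: bond orders are Wiberg bond orders in the IAO basis and charges are IAO charges, at B3LYP-D3(BJ)/def2-SVP.

We take the path that joins C1 to C6. In the optimised saddle point, C1-C6 at the transition state of the substituted carbon at unsubstituted carbon path, 2.47 Å, is longer than C9-C8, 2.39 Å. Which of the two new bonds has come further? On this path, at the transition state of the substituted carbon at unsubstituted carbon path, C9-C8 and C1-C6 are about equally far along.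

Now we turn to the path that joins C1 to C8. Its computed saddle point, like the first, has the acetyl carbonyl group s-cis to the reacting C1-N4 double bond, and C9-C6 at the transition state of the substituted carbon at substituted carbon path, 2.33 Å, is shorter than C1-C8, 2.57 Å. Where do the two saddle points stand between the partners and the products? On that, the transition state is early in both paths.

Next we need heights on the board. From here on, the setting, unless another is named: electronic energy, ωB97M-V/def2-TZVP//B3LYP-D3(BJ)/def2-SVP, the gas phase, with a barrier measured from the separated molecules. What barrier does each path have? In the calculation, the barrier in electronic energy above the separated molecules at ωB97M-V/def2-TZVP//B3LYP-D3(BJ)/def2-SVP in the gas phase on the substituted carbon at unsubstituted carbon path, 0.7 kcal/mol, and that on the substituted carbon at substituted carbon path, 0.3 kcal/mol, are about the same. Written as a gap, the barrier in electronic energy above the separated molecules at ωB97M-V/def2-TZVP//B3LYP-D3(BJ)/def2-SVP in the gas phase of the substituted carbon at substituted carbon path and that of the substituted carbon at unsubstituted carbon path lie 0.4 kcal/mol apart, which counts as about the same. For our question about choosing between the two, the substituted carbon at substituted carbon path and the substituted carbon at unsubstituted carbon path lie too close to name a winner.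

What about the two rings once they are closed? For these, the reaction energy in electronic energy between the separate, relaxed molecules of the two sides at ωB97M-V/def2-TZVP//B3LYP-D3(BJ)/def2-SVP in the gas phase on the substituted carbon at unsubstituted carbon path, -80.8 kcal/mol, and that on the substituted carbon at substituted carbon path, -80.3 kcal/mol, are about the same.

Let us go back to the saddle points and look at the carbons of the triple bond, where the paths differ in their partners. One path carries a charge of -0.20 e on C6 at the transition state of the substituted carbon at unsubstituted carbon path and a charge of -0.12 e on C8. The other path carries a charge of -0.21 e on C6 at the transition state of the substituted carbon at substituted carbon path and a charge of -0.10 e on C8. Turning to the atoms at the ends of the left-hand partner, the two paths are about the same in the charge on C1 and the charge on C9, all at the transition state.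

We finish with one further pair of numbers for the two barriers: the barrier in electronic energy above the separated molecules at B3LYP-D3(BJ)/def2-SVP in the gas phase on the substituted carbon at unsubstituted carbon path, -2.1 kcal/mol, is higher than that on the substituted carbon at substituted carbon path, -3.5 kcal/mol.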